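Which groups sit on the atoms that react? The step as drawn is `CC(=O)/[CH:9]=[N+:4](/C)[O-:7].C[C:3]#[C:2]C=O>>CC(=O)[C@H:9]1[N:4](C)[O:7][C:2](C=O)=[C:3]1C`. The nitrone `CC(=O)/[CH:9]=[N+:4](/C)[O-:7]` has its reacting carbon, C9, bonded to one hydrogen and to an acetyl group, and a double bond runs from C9 to N4. N4 carries a methyl group and O7. The formal charges stand on these two atoms: plus on N4, minus on O7. The alkyne `C[C:3]#[C:2]C=O` has C3 and C2 as the two ends of its triple bond. C3 carries a methyl group, and C2 carries a formyl group.

What kind of step is this?

The step drawn here, read from left to right, is a 1,3-dipolar cycloaddition of a nitrone to an alkyne.

Which atoms of the two molecules meet? The product `CC(=O)[C@H:9]1[N:4](C)[O:7][C:2](C=O)=[C:3]1C` answers that when its ring is read atom by atom: C9 to N4, N4 to O7, O7 to C2, C2 to C3, and C3 back to C9. Two bonds form, C9-C3 and O7-C2. The new carbon-carbon bond joins the carbon with the acetyl group to the carbon with the methyl group. The new carbon-oxygen bond joins the carbon with the formyl group to the oxygen on N4.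

What becomes of the multiple bonds? C9-N4 drops to a single bond. C3-C2 drops to a double bond, and this double bond stands inside the product's ring. N4-O7 is drawn as a single bond on both sides of the arrow, and the product is drawn with no formal charges.

What does each reacting atom carry in the product? C9 keeps its hydrogen and its acetyl group, and with N4 and C3 it now has four different neighbours. N4 keeps its methyl group and is bonded to C9 and O7. C2 keeps its formyl group, and C3 keeps its methyl group.

What shape do the reacting atoms take on the way? At the saddle point C9, N4, O7, C2 and C3 form a ring of five atoms.

How far have the two forming bonds come at that point, and where does this step stand among its like?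

At B3LYP-D3(BJ)/def2-SVP in the gas phase: electronic energies, counted from the complex of the two partners; a bond's progress is the share made of its change in Wiberg bond order between the path's two ends. The barrier comes to 18.6 kcal/mol, the reaction energy to -36.2 kcal/mol. The saddle point has C9-C3 at 2.06 Å (bond order 0.41) and O7-C2 at 2.15 Å (bond order 0.29).

The 223 steps of its class, computed alike, have a median of 31% for how far the two forming bonds have come at the saddle point, and eight of ten lie between 28% and 33%; here it is 35% on the mean: this step lies over the upper end of that span. These steps split at their median reaction energy, -43.3 kcal/mol: the more downhill half has its saddle points at a median of 29%, the other half at 32%: in this class the bonds have come less far at the saddle points of the more downhill steps; this step is of the less downhill half. Beside two other classes computed alike, from the most downhill on, each with its median reaction energy and the median of how far the bonds have come at its saddle points: this step's class, 223 steps: -43.3 kcal/mol, 31%; a [2+2] cycloaddition of two ketenes to a cyclobutane-1,3-dione, 68 steps: -27.8 kcal/mol, 39%; a [2+2] cycloreversion of a cyclobutanone to a ketene and an alkene, 32 steps: +22.7 kcal/mol, 52%. A next step of this step's class has 3 points to allow for around the class's median: eight of ten or more of its steps keep within that; less far the more downhill that next step is.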